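Take the structures as drawn: `O=C(C(F)(F)F)/[CH:8]=[S+:4]/[O-:7].c1cncc(C[C:9]#[CH:3])c1>>O=C(C(F)(F)F)[C@@H:8]1[S:4][O:7][CH:3]=[C:9]1Cc1cccnc1`. On the left, C8 bears one hydrogen and a carbonyl group that carries the trifluoromethyl group. C8 is double-bonded to S4, which has the formal positive charge, and O7 on S4 has the formal negative charge. In the other partner, C3 is the end carbon of the triple bond and bears its hydrogen, while C9 bears a methylene group linked to the pyridine ring. Two bonds must form, C8-C9 and O7-C3, and the product has a ring of five atoms: C8, S4, O7, C3 and C9. C8-S4 drops to a single bond, and C3-C9 drops from a triple to a double bond.

The step drawn here, read from left to right, is a 1,3-dipolar cycloaddition of a sulfine (a thiocarbonyl oxide) to an alkyne. This sulfine has two forms, and this step starts from the one with the larger group on carbon across from the oxygen; its barrier and reaction energy count from that form alone.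

What has to be known before anyone quotes one number for the height of this step? Which kind of energy is meant? From which zero is it counted? Unless the sentence names something else, read every energy as electronic energy at ωB97M-V/def2-TZVP on geometries from B3LYP-D3(BJ)/def2-SVP in the gas phase and every barrier as measured from the separated molecules. On that convention, the calculation gives a barrier that comes to 21.1 kcal/mol in electronic energy above the separated molecules at ωB97M-V/def2-TZVP//B3LYP-D3(BJ)/def2-SVP in the gas phase.

Is a motionless electronic picture enough? A sceptic asks about the vibrations next, and here the step has a barrier that comes to 22.4 kcal/mol in electronic energy with zero-point energy above the separated molecules at ωB97M-V/def2-TZVP//B3LYP-D3(BJ)/def2-SVP in the gas phase. The enthalpy of activation is the heat content of the transition state minus that of the starting molecules, at constant pressure. For this saddle point, that quantity is a barrier that comes to 21.7 kcal/mol in enthalpy above the separated molecules at ωB97M-V/def2-TZVP//B3LYP-D3(BJ)/def2-SVP in the gas phase.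

What does free energy say of the same saddle point? The harmonic treatment brings a barrier that comes to 38.0 kcal/mol in free energy (harmonic, 1 atm) above the separated molecules at ωB97M-V/def2-TZVP//B3LYP-D3(BJ)/def2-SVP in the gas phase. Does the handling of the low modes matter? Grimme's treatment brings a barrier that comes to 38.0 kcal/mol in free energy (low modes after Grimme, 1 atm) above the separated molecules at ωB97M-V/def2-TZVP//B3LYP-D3(BJ)/def2-SVP in the gas phase. And what of the standard state? The harmonic count now comes out as a barrier that comes to 36.1 kcal/mol in free energy (harmonic, 1 M) above the separated molecules at ωB97M-V/def2-TZVP//B3LYP-D3(BJ)/def2-SVP in the gas phase. With Grimme's low modes, the count is a barrier that comes to 36.1 kcal/mol in free energy (low modes after Grimme, 1 M) above the separated molecules at ωB97M-V/def2-TZVP//B3LYP-D3(BJ)/def2-SVP in the gas phase.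

One question is still open: must the count start from the separated molecules? The two partners also form a complex, and that offers a second zero. Counted from there, the step has a barrier that comes to 28.2 kcal/mol in electronic energy above the complex of the two partners at ωB97M-V/def2-TZVP//B3LYP-D3(BJ)/def2-SVP in the gas phase. For free energy from that same zero, the step has a barrier that comes to 29.9 kcal/mol in free energy (low modes after Grimme, 1 M) above the complex of the two partners at ωB97M-V/def2-TZVP//B3LYP-D3(BJ)/def2-SVP in the gas phase.

How far apart do the two zeros lie? Counted from the complex of the two partners the barrier in electronic energy at B3LYP-D3(BJ)/def2-SVP in the gas phase is 11.0 kcal/mol higher than counted from the separated molecules. The depth of the complex is no sharp number here: in a double-zeta basis close partners borrow each other's basis functions, and that lowers both the complex and the transition state by a few kcal/mol against the separated molecules.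

Where does the step lead? The step has a reaction energy that comes to -45.8 kcal/mol in electronic energy between the minima at the two ends of the path at ωB97M-V/def2-TZVP//B3LYP-D3(BJ)/def2-SVP in the gas phase. The step shows a reaction energy that comes to -54.1 kcal/mol in electronic energy between the minima at the two ends of the path at B3LYP-D3(BJ)/def2-SVP in the gas phase.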